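Question: what does "the barrier" mean for the addition of `CC(=O)C=[N+]=[N-]` to `COC(=O)C#CC(F)(F)F`, and how does the quoted value depend on the kind of energy?

Start from the structures as drawn. In `CC(=O)[CH:3]=[N+:8]=[N-:4]` the carbon C3 bears an acetyl group and one hydrogen, and it is joined through N8 to the terminal nitrogen N4. In `COC(=O)[C:9]#[C:1]C(F)(F)F` the alkyne carbon C9 carries the methyl ester group and C1 carries the trifluoromethyl group. In the product `COC(=O)[C:9]1=[C:1](C(F)(F)F)[N:4]=[N:8][C@H:3]1C(C)=O` the bond C3-C9 forms and the bond N4-C1 forms, so a five-membered ring closes. C9-C1 drops to a double bond, and C3-N8 drops to a single bond.

The forecaster reasoned that the acetyl group on C3 would pull electron density out of the diazo partner and make its carbon end less willing to attack. It reasoned that the ester and trifluoromethyl groups would leave the alkyne depleted and a good partner for that carbon end. The forecaster judged the match of the two partners to be middling, and it expected the barrier to lie toward the upper part of the range it assumed for additions of this kind. For the reaction energy the forecaster argued that two pi bonds would be traded for two sigma bonds with a strong release of energy. It thought that some of this release would be given back through the lost stabilisation of the diazo unit and an azo link of no special stability.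

Now the convention: barriers are counted from the separated molecules; unless something else is named they are given in electronic energy, in the gas phase, at ωB97M-V/def2-TZVP//B3LYP-D3(BJ)/def2-SVP. For the saddle point, where the reacting atoms form a ring of five atoms, the calculation finds a 10.4 kcal/mol barrier in electronic energy above the separated molecules at ωB97M-V/def2-TZVP//B3LYP-D3(BJ)/def2-SVP in the gas phase. The blind forecast of 18.0 kcal/mol for the barrier in electronic energy above the separated molecules at ωB97M-V/def2-TZVP//B3LYP-D3(BJ)/def2-SVP in the gas phase came out 7.6 kcal/mol too high. On the energy of the ring closure, the blind forecast of -40.0 kcal/mol for the reaction energy in electronic energy between the separate, relaxed molecules of the two sides at ωB97M-V/def2-TZVP//B3LYP-D3(BJ)/def2-SVP in the gas phase came out 14.8 kcal/mol too high.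

Next come the other kinds of energy for the same saddle point. With the vibrational ground level included, going from electronic energy to electronic energy with zero-point energy at B3LYP-D3(BJ)/def2-SVP in the gas phase moves the barrier, counted from the separated molecules, by 0.8 kcal/mol, which counts as about the same. The enthalpy of activation is the difference in heat content between the saddle point and the starting molecules, thermal terms included. For this step, going from electronic energy to enthalpy at B3LYP-D3(BJ)/def2-SVP in the gas phase moves the barrier, counted from the separated molecules, by 0.5 kcal/mol, which counts as about the same. The free energy is a different matter: going from electronic energy to free energy (harmonic, 1 atm) at B3LYP-D3(BJ)/def2-SVP in the gas phase raises the barrier, counted from the separated molecules, by 14.6 kcal/mol. The result is a 25.0 kcal/mol barrier in free energy (harmonic, 1 atm) above the separated molecules at ωB97M-V/def2-TZVP//B3LYP-D3(BJ)/def2-SVP in the gas phase. Treating the low modes differently yields a 25.6 kcal/mol barrier in free energy (low modes after Grimme, 1 atm) above the separated molecules at ωB97M-V/def2-TZVP//B3LYP-D3(BJ)/def2-SVP in the gas phase. Changing the standard state of the harmonic value leaves a 23.1 kcal/mol barrier in free energy (harmonic, 1 M) above the separated molecules at ωB97M-V/def2-TZVP//B3LYP-D3(BJ)/def2-SVP in the gas phase. With both changes applied the computed value is a 23.7 kcal/mol barrier in free energy (low modes after Grimme, 1 M) above the separated molecules at ωB97M-V/def2-TZVP//B3LYP-D3(BJ)/def2-SVP in the gas phase.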